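On the left of `CC/[C:2](C)=[S+:8]/[O-:5].COC(=O)[CH:1]=[CH2:3]>>CC[C@@:2]1(C)[S:8][O:5][C@@H:1](C(=O)OC)[CH2:3]1`, C2 carries a methyl and an ethyl group and is doubly bonded to S8, which bears O5 with its negative charge, while C1 carries the methyl ester group and C3 is a bare methylene end.

What must change? C2-C3 forms and O5-C1 forms, two new bonds, and the product is a five-membered ring of C2, S8, O5, C1 and C3. C2-S8 and C3-C1 each drop to a single bond. As drawn, from left to right, this step is a 1,3-dipolar cycloaddition of a sulfine (a thiocarbonyl oxide) to an alkene.

How high should the climb be? From the structures, the forecaster reasoned that the ester group would draw electron density from the alkene and lower its accepting orbital. It reasoned that the two alkyl groups on C2 would raise the donor orbital of the dipole. The forecaster assumed that sulfines were not especially reactive dipoles. The quaternary C2 should add cost at the transition state.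

How far down should the product lie? The forecaster reasoned that a pi bond of the alkene and the weak carbon-sulfur pi bond would be traded for two new single bonds, one carbon-carbon and one carbon-oxygen. It expected the charge separation of the dipole to be quenched. A weak sulfur-oxygen single bond in the ring and some eclipsing of the substituents should limit that gain.

What does the calculation say of the climb? For all that comes now, energies are given in electronic energy at ωB97M-V/def2-TZVP//B3LYP-D3(BJ)/def2-SVP in the gas phase, unless something else is named, and a barrier is counted from the separated molecules. The calculation gives this saddle point a barrier in electronic energy above the separated molecules at ωB97M-V/def2-TZVP//B3LYP-D3(BJ)/def2-SVP in the gas phase that comes to 18.8 kcal/mol. The blind forecast of 18.0 kcal/mol for the barrier in electronic energy above the separated molecules at ωB97M-V/def2-TZVP//B3LYP-D3(BJ)/def2-SVP in the gas phase lies 0.8 kcal/mol under the calculated value and counts as a hit.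

From where else can the count start? A second starting point lies at the reactant end of the path, and there the step shows a barrier in electronic energy above the complex of the two partners at ωB97M-V/def2-TZVP//B3LYP-D3(BJ)/def2-SVP in the gas phase that comes to 24.1 kcal/mol. Counted from the complex of the two partners the barrier in electronic energy at B3LYP-D3(BJ)/def2-SVP in the gas phase is 9.9 kcal/mol higher than counted from the separated molecules. Keep basis-set superposition in mind: with a double-zeta basis, partners that sit close use each other's basis functions, so the complex and the saddle point both come out a few kcal/mol too low relative to the separated molecules.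

What happens to the same saddle point at other levels? For this step, the barrier in electronic energy above the separated molecules in the gas phase, always with the saddle point and the minima on both sides as optimised at B3LYP-D3(BJ)/def2-SVP, comes to 7.4 kcal/mol at B3LYP-D3(BJ)/def2-SVP, 16.9 kcal/mol at B3LYP-D3(BJ)/def2-TZVP, 6.7 kcal/mol at PBE0-D3(BJ)/def2-SVP, 16.8 kcal/mol at ωB97X-D/6-311+G(d,p) and 18.8 kcal/mol at ωB97M-V/def2-TZVP. Shift by shift, set against B3LYP-D3(BJ)/def2-SVP, B3LYP-D3(BJ)/def2-TZVP//B3LYP-D3(BJ)/def2-SVP raises the barrier, counted from the separated molecules, by 9.6 kcal/mol, both in electronic energy in the gas phase. Next, set against B3LYP-D3(BJ)/def2-SVP, PBE0-D3(BJ)/def2-SVP//B3LYP-D3(BJ)/def2-SVP moves the barrier, counted from the separated molecules, by 0.6 kcal/mol, which counts as about the same, both in electronic energy in the gas phase. Last, set against B3LYP-D3(BJ)/def2-SVP, ωB97X-D/6-311+G(d,p)//B3LYP-D3(BJ)/def2-SVP raises the barrier, counted from the separated molecules, by 9.4 kcal/mol, both in electronic energy in the gas phase.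

Where does the step lead? The path shows a -23.8 kcal/mol reaction energy in electronic energy between the minima at the two ends of the path at ωB97M-V/def2-TZVP//B3LYP-D3(BJ)/def2-SVP in the gas phase. The step has a -26.7 kcal/mol reaction energy in electronic energy between the minima at the two ends of the path at B3LYP-D3(BJ)/def2-SVP in the gas phase. The calculation adds a -29.2 kcal/mol reaction energy in electronic energy between the separate, relaxed molecules of the two sides at ωB97M-V/def2-TZVP//B3LYP-D3(BJ)/def2-SVP in the gas phase. The blind forecast of -30.0 kcal/mol for the reaction energy in electronic energy between the separate, relaxed molecules of the two sides at ωB97M-V/def2-TZVP//B3LYP-D3(BJ)/def2-SVP in the gas phase lies 0.8 kcal/mol under the calculated value and counts as a hit.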